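In `CCC(=O)[N-:5][N+:6](C)=[CH2:3]` and `FC(F)[C:4]#[CH:8]` I need two new bonds, one from C3 and one from N5, each reaching an end of the triple bond C4-C8. Nothing has to break outright. C3-N6 drops to a single bond. C4-C8 drops to a double bond. C3 and N5 are both joined to N6. N5 carries the formal negative charge and the carbonyl group, and N6 carries the formal positive charge and a methyl group. The difluoromethyl group sits on C4, and C8 carries one hydrogen.

That gives me a fork. Either C3 pairs with C4 and N5 with C8, or C3 pairs with C8 and N5 with C4. Both choices make one carbon-carbon bond and one carbon-nitrogen bond. I write each one out.

The substituted carbon at carbon path is `CCC(=O)[N-:5][N+:6](C)=[CH2:3].FC(F)[C:4]#[CH:8]>>CCC(=O)[N:5]1[N:6](C)[CH2:3][C:4](C(F)F)=[CH:8]1`. C3-C4 and N5-C8 form, and the product is `CCC(=O)N1C=C(C(F)F)CN1C`.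

The substituted carbon at nitrogen path is `CCC(=O)[N-:5][N+:6](C)=[CH2:3].FC(F)[C:4]#[CH:8]>>CCC(=O)[N:5]1[N:6](C)[CH2:3][CH:8]=[C:4]1C(F)F`. C3-C8 and N5-C4 form, and the product is `CCC(=O)N1C(C(F)F)=CCN1C`.

Each product as drawn holds a five-membered ring. The two rings differ in where the difluoromethyl group stands. I have three questions. How far has each new bond come at its transition state? How high is each barrier? What sets the two transition states apart? I will read each path on its own, then put them side by side.

I start with the new bonds, and I fix my terms: the charges are IAO charges and the bond orders are of Wiberg's kind, in the IAO basis, at B3LYP-D3(BJ)/def2-SVP.

I follow the substituted carbon at carbon path to its saddle point. There, C3-C4 has made 23% of its change in bond order at the transition state of the substituted carbon at carbon path. For the partner bond, N5-C8 has made 23% of its change in bond order. I set that pair against each other: C3-C4 and N5-C8 are about equally far along at the transition state of the substituted carbon at carbon path.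

Now I turn to the substituted carbon at nitrogen path. At its saddle point, C3-C8 has made 31% of its change in bond order at the transition state of the substituted carbon at nitrogen path. For the partner bond, N5-C4 has made 20% of its change in bond order.

Where do the two saddle points stand along their paths? The transition state is early in both paths.

Now the heights. I fix my terms for energy: unless something else is named, an energy here is an electronic energy at ωB97M-V/def2-TZVP on geometries from B3LYP-D3(BJ)/def2-SVP in the gas phase and a barrier is counted from the separated molecules. I put both paths side by side: the barrier in electronic energy above the separated molecules at ωB97M-V/def2-TZVP//B3LYP-D3(BJ)/def2-SVP in the gas phase on the substituted carbon at nitrogen path, 9.7 kcal/mol, and that on the substituted carbon at carbon path, 8.9 kcal/mol, are about the same. I want the gap as a single figure: the barrier in electronic energy above the separated molecules at ωB97M-V/def2-TZVP//B3LYP-D3(BJ)/def2-SVP in the gas phase of the substituted carbon at carbon path and that of the substituted carbon at nitrogen path lie 0.8 kcal/mol apart, which counts as about the same.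

Now the verdict on the fork. The substituted carbon at carbon path and the substituted carbon at nitrogen path lie too close to name a winner.

What sets the two transition states apart? I go through the reacting atoms one by one. I begin with C3, the carbon that takes a new bond on both paths. The charge on C3 at the transition state of the substituted carbon at nitrogen path, -0.15 e, and that at the transition state of the substituted carbon at carbon path, -0.15 e, are about the same. I move on to N5, the other atom that takes a new bond: the charge on N5 at the transition state of the substituted carbon at carbon path, -0.30 e, is more positive than that at the transition state of the substituted carbon at nitrogen path, -0.33 e.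

I read the ends of the triple bond one path at a time. I find -0.14 e on C4 at the transition state of the substituted carbon at carbon path and -0.13 e on C8. Across the fork I find -0.04 e on C4 at the transition state of the substituted carbon at nitrogen path and -0.22 e on C8.

I go on to the two products. The reaction energy in electronic energy between the separate, relaxed molecules of the two sides at ωB97M-V/def2-TZVP//B3LYP-D3(BJ)/def2-SVP in the gas phase on the substituted carbon at nitrogen path, -68.3 kcal/mol, is higher than that on the substituted carbon at carbon path, -70.2 kcal/mol.

One further pair of barriers remains: the barrier in electronic energy above the separated molecules at B3LYP-D3(BJ)/def2-SVP in the gas phase on the substituted carbon at nitrogen path, 3.8 kcal/mol, and that on the substituted carbon at carbon path, 4.2 kcal/mol, are about the same.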